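`O=[C:3]1[CH2:9][C@@H:2](c2cccc(Cl)c2)[O:6]1`

What sits on the atoms that react? C2 bears one hydrogen and a phenyl ring with a chlorine at the meta position. C9 is a plain methylene group, joined to C2 on one side and to C3 on the other. C3 bears the carbonyl oxygen, and O6 links C3 back to C2. The molecule as drawn, `O=[C:3]1[CH2:9][C@@H:2](c2cccc(Cl)c2)[O:6]1`, holds a four-membered ring.

The drawing also settles which bonds are involved. C2-O6 breaks and C9-C3 breaks. C9-C2 rises to a double bond, and O6-C3 rises to a double bond. The products are carbon dioxide, `O=C=O`, and the styrene `C=Cc1cccc(Cl)c1`. What the drawing leaves open is the sequence of these events and their cost.

From the structures alone, one would look to the aryl group on C2. The forecaster reasoned that this group could carry positive charge once C2-O6 stretches. It reasoned that the departing oxygen would take up the negative charge. The forecaster judged that the meta chlorine would leave this benzylic help intact. The forecaster expected C2-O6 to break first, with C9-C3 lengthening only after the transition state. The forecaster judged that the transition state would be central because the ring would already be distorted at the saddle. The forecaster concluded that one saddle point with sequential bond breaking would make a path in two stages. The forecaster inferred a barrier height from the trade of two ring bonds for two new double bonds.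

All of this needs testing, and the terms of the test have to be fixed beforehand. For the energies, what follows is electronic energy at B3LYP-D3(BJ)/def2-SVP in the gas phase wherever nothing else is named, with each barrier counted from the minimum at the reactant end of the path. Bonds need a yardstick as well: by bond order is meant the Wiberg bond order in the IAO basis.

What are the lengths of the two breaking ring bonds at the low end of the climb, and what has the energy reached there? At 3% of the stretch of the path in which the bonds change the electronic energy at B3LYP-D3(BJ)/def2-SVP in the gas phase is 7.6 kcal/mol above the minimum at the reactant end of the path, with C9-C3 at 1.52 Å (bond order 0.94), C2-O6 at 1.64 Å (0.80).

The next place to look is the top of the climb. What has become of the same two ring bonds at that point? At 56% of that stretch the energy is 33.0 kcal/mol, with C9-C3 at 1.73 Å (bond order 0.63), C2-O6 at 2.23 Å (0.17). The forecast that C9-C3 would lengthen only after the transition state does not hold: that bond is already stretched at the top of the climb.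

How high is this top, and can one level of theory be trusted alone? The climb comes out as a barrier of 33.0 kcal/mol in electronic energy above the minimum at the reactant end of the path at B3LYP-D3(BJ)/def2-SVP in the gas phase. A second level stands beside it with a barrier of 39.9 kcal/mol in electronic energy above the minimum at the reactant end of the path at ωB97M-V/def2-TZVP//B3LYP-D3(BJ)/def2-SVP in the gas phase. As for the height, the blind forecast of 34.0 kcal/mol for the barrier in electronic energy above the minimum at the reactant end of the path at B3LYP-D3(BJ)/def2-SVP in the gas phase came out 1.0 kcal/mol too high, which counts as a hit.

A height says nothing about location, so the sceptic asks next how far along the path the saddle lies. The transition state comes at 56% of the stretch of the path in which the bonds change. The blind forecast that the transition state would be central holds: judged by how far the bond changes have come, the transition state is central.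

Do the two ring bonds then move in unison, or does one go ahead of the other? The test is the point at which each has gone through the middle of its change. C2-O6 reaches half of its change at 39% of the stretch of the path in which the bonds change. In the calculation, C9-C3 reaches half of its change at 64% of that stretch. At the saddle itself, the comparison is just as direct: at the transition state, C2-O6 is further along than C9-C3. Turning to the sequence, the blind forecast that C2-O6 would change before C9-C3 along the path holds: along the path C2-O6 changes before C9-C3.

One question remains, the shape of the whole path: the forecast that the path would run in two stages does not hold: the path has a single stage.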